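The reaction as drawn is `Br[C:5]#[N+:4][O-:9].C[Si](C)(C)/[CH:8]=[CH:7]/C>>C[Si](C)(C)[C@@H:8]1[C:5](Br)=[N:4][O:9][C@H:7]1C`. On the left, bromine sits on C5, and C5 is joined to N4, which carries the formal positive charge; O9, bound to N4, carries the formal negative charge. In the other molecule, C8 and C7 share the double bond: C8 bears the trimethylsilyl group and C7 bears the methyl group. As drawn, from left to right, this step is a 1,3-dipolar cycloaddition of a nitrile oxide to an alkene. C5-C8 and O9-C7 are the two new bonds, and C8-C7 drops to a single bond. C5-N4 is drawn triple on the left and double on the right. The product is a ring of five atoms, C8, C5, N4, O9 and C7, with bromine on C5, the trimethylsilyl group on C8 and the methyl group on C7.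

At the saddle point the reacting atoms form a ring of five atoms. This saddle point and the minima on both sides were optimised at B3LYP-D3(BJ)/def2-SVP; every other level named below is a single point on those geometries. How high is the barrier of this step at each level? How far does the number differ from one level to the next, and what does the dispersion term contribute?

For the numbers that follow, unless something else is named, an energy here is an electronic energy at B3LYP-D3(BJ)/def2-SVP in the gas phase and a barrier is counted from the separated molecules. The dispersion term comes up at once: at B3LYP-D3(BJ)/def2-SVP, in electronic energy, the D3(BJ) dispersion term lowers the barrier, counted from the separated molecules, by 9.8 kcal/mol. A further single point keeps the basis set of the geometry's level and changes the functional, and from B3LYP-D3(BJ)/def2-SVP to PBE0-D3(BJ)/def2-SVP//B3LYP-D3(BJ)/def2-SVP the barrier, counted from the separated molecules, rises by 1.4 kcal/mol; both barriers are in electronic energy in the gas phase. The remaining three levels share one basis set, different from that of the geometry's level. With the functional of the geometry's level kept, from B3LYP-D3(BJ)/def2-SVP to B3LYP-D3(BJ)/def2-TZVP//B3LYP-D3(BJ)/def2-SVP the barrier, counted from the separated molecules, rises by 2.3 kcal/mol; both barriers are in electronic energy in the gas phase. On that same basis set with another functional, from B3LYP-D3(BJ)/def2-SVP to M06-2X/def2-TZVP//B3LYP-D3(BJ)/def2-SVP the barrier, counted from the separated molecules, rises by 9.0 kcal/mol; both barriers are in electronic energy in the gas phase. One further functional on that basis set completes the series, and from B3LYP-D3(BJ)/def2-SVP to ωB97M-V/def2-TZVP//B3LYP-D3(BJ)/def2-SVP the barrier, counted from the separated molecules, rises by 5.8 kcal/mol; both barriers are in electronic energy in the gas phase.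

Now the barriers themselves, in the same order. The count begins with a 3.1 kcal/mol barrier above the separated molecules, in electronic energy at B3LYP-D3(BJ)/def2-SVP in the gas phase. Removing the dispersion term leaves a 12.9 kcal/mol barrier above the separated molecules, in electronic energy at B3LYP/def2-SVP//B3LYP-D3(BJ)/def2-SVP in the gas phase. The next single point returns a 4.5 kcal/mol barrier above the separated molecules, in electronic energy at PBE0-D3(BJ)/def2-SVP//B3LYP-D3(BJ)/def2-SVP in the gas phase. With the change of basis set, the step has a 5.4 kcal/mol barrier above the separated molecules, in electronic energy at B3LYP-D3(BJ)/def2-TZVP//B3LYP-D3(BJ)/def2-SVP in the gas phase. Then comes a 12.1 kcal/mol barrier above the separated molecules, in electronic energy at M06-2X/def2-TZVP//B3LYP-D3(BJ)/def2-SVP in the gas phase. The series closes with an 8.9 kcal/mol barrier above the separated molecules, in electronic energy at ωB97M-V/def2-TZVP//B3LYP-D3(BJ)/def2-SVP in the gas phase.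

What separates the two sides of the reaction at these levels? The count again begins with a -54.3 kcal/mol reaction energy between the separate, relaxed molecules of the two sides, in electronic energy at B3LYP-D3(BJ)/def2-SVP in the gas phase. Removing the dispersion term leaves a -44.6 kcal/mol reaction energy between the separate, relaxed molecules of the two sides, in electronic energy at B3LYP/def2-SVP//B3LYP-D3(BJ)/def2-SVP in the gas phase. The next single point returns a -60.4 kcal/mol reaction energy between the separate, relaxed molecules of the two sides, in electronic energy at PBE0-D3(BJ)/def2-SVP//B3LYP-D3(BJ)/def2-SVP in the gas phase. With the change of basis set, the step has a -50.7 kcal/mol reaction energy between the separate, relaxed molecules of the two sides, in electronic energy at B3LYP-D3(BJ)/def2-TZVP//B3LYP-D3(BJ)/def2-SVP in the gas phase. Then comes a -56.8 kcal/mol reaction energy between the separate, relaxed molecules of the two sides, in electronic energy at M06-2X/def2-TZVP//B3LYP-D3(BJ)/def2-SVP in the gas phase. The series closes with a -60.7 kcal/mol reaction energy between the separate, relaxed molecules of the two sides, in electronic energy at ωB97M-V/def2-TZVP//B3LYP-D3(BJ)/def2-SVP in the gas phase.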